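Structures first, from `O=[C:1]([CH:3]=[N+:7]=[N-:4])[CH2:8]CBr>>[N:4]#[N:7].O=[C:1]=[CH:3][CH2:8]CBr`. C1 is the carbonyl carbon. One neighbour is C3, a carbon with one hydrogen that carries the diazo unit through N7, with N4 at its end. The other neighbour is C8, a methylene carbon, and the next carbon along the chain bears the bromine. Reading across the arrow: C3-N7 breaks, C8-C1 breaks and C8-C3 forms, so C8 moves from C1 to C3. C1-C3 rises to a double bond, and N7 and N4 leave as a nitrogen molecule. C1 keeps its oxygen and ends as the central carbon of the ketene.

As drawn, from left to right, this step is a Wolff rearrangement.

What should that cost? The forecaster reasoned that breaking the conjugation of the diazo carbon's lone pair with the carbonyl group would take energy. It reasoned that a primary alkyl group should migrate less readily than hydrogen or aryl. The forecaster thought the bromine would lower that aptitude only slightly. The forecaster expected the carbonyl oxygen to help by stabilizing the ketene character developing at C1. The forecaster concluded that the barrier should fall in the range typical of thermal diazoketone decomposition without a metal. For the overall energy, the forecaster expected the strong nitrogen-nitrogen triple bond and the release of a free molecule to pay for the step. It reasoned that the cumulene and the reactant's lost stabilization should take back part of that gain.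

Now the numbers. Energies are given in electronic energy at ωB97M-V/def2-TZVP//B3LYP-D3(BJ)/def2-SVP in the gas phase, unless something else is named, and a barrier is counted from the reactant at its lowest located minimum. For the climb to the saddle point, the calculation arrives at a barrier in electronic energy above the reactant at its lowest located minimum at ωB97M-V/def2-TZVP//B3LYP-D3(BJ)/def2-SVP in the gas phase that comes to 34.5 kcal/mol. The blind forecast of 29.0 kcal/mol for the barrier in electronic energy above the reactant at its lowest located minimum at ωB97M-V/def2-TZVP//B3LYP-D3(BJ)/def2-SVP in the gas phase was 5.5 kcal/mol too low.

Where does the count start? The reactant end of the path is a minimum of its own, so it can serve as a second starting point. That start yields a barrier in electronic energy above the minimum at the reactant end of the path at ωB97M-V/def2-TZVP//B3LYP-D3(BJ)/def2-SVP in the gas phase that comes to 34.4 kcal/mol.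

Next, keep the geometries and change the level. With the saddle point and the minima on both sides kept as optimised at B3LYP-D3(BJ)/def2-SVP, the barrier in electronic energy above the reactant at its lowest located minimum in the gas phase comes to 44.7 kcal/mol at B3LYP-D3(BJ)/def2-SVP, 38.5 kcal/mol at M06-2X/def2-TZVP, 49.5 kcal/mol at PBE0-D3(BJ)/def2-SVP, 43.4 kcal/mol at PBE0-D3(BJ)/def2-TZVP and 34.5 kcal/mol at ωB97M-V/def2-TZVP. Now the shifts against the level of the geometry, one at a time. In electronic energy in the gas phase, the change from B3LYP-D3(BJ)/def2-SVP to M06-2X/def2-TZVP//B3LYP-D3(BJ)/def2-SVP lowers the barrier, counted from the reactant at its lowest located minimum, by 6.2 kcal/mol. In electronic energy in the gas phase, the change from B3LYP-D3(BJ)/def2-SVP to PBE0-D3(BJ)/def2-SVP//B3LYP-D3(BJ)/def2-SVP raises the barrier, counted from the reactant at its lowest located minimum, by 4.9 kcal/mol. In electronic energy in the gas phase, the change from B3LYP-D3(BJ)/def2-SVP to PBE0-D3(BJ)/def2-TZVP//B3LYP-D3(BJ)/def2-SVP lowers the barrier, counted from the reactant at its lowest located minimum, by 1.2 kcal/mol.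

Solvent shifts close this part of the notes. Going from the gas phase to a conductor-like polarizable continuum model of acetonitrile at B3LYP-D3(BJ)/def2-SVP, in electronic energy, moves the barrier, counted from the reactant at its lowest located minimum, by 0.0 kcal/mol, which counts as about the same, and going from the gas phase to the SMD (solvation model based on density) continuum model of acetonitrile at B3LYP-D3(BJ)/def2-SVP, in electronic energy, moves the barrier, counted from the reactant at its lowest located minimum, by 0.6 kcal/mol, which counts as about the same. For the second solvent, going from the gas phase to a conductor-like polarizable continuum model of toluene at B3LYP-D3(BJ)/def2-SVP, in electronic energy, moves the barrier, counted from the reactant at its lowest located minimum, by 0.1 kcal/mol, which counts as about the same, and going from the gas phase to the SMD (solvation model based on density) continuum model of toluene at B3LYP-D3(BJ)/def2-SVP, in electronic energy, moves the barrier, counted from the reactant at its lowest located minimum, by 0.8 kcal/mol, which counts as about the same.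

The step ends in the ketene and a nitrogen molecule. Here the calculation reports a -32.8 kcal/mol reaction energy in electronic energy between the separate, relaxed molecules of the two sides at ωB97M-V/def2-TZVP//B3LYP-D3(BJ)/def2-SVP in the gas phase. On the energy of the whole step, the blind forecast of -28.0 kcal/mol for the reaction energy in electronic energy between the separate, relaxed molecules of the two sides at ωB97M-V/def2-TZVP//B3LYP-D3(BJ)/def2-SVP in the gas phase was 4.8 kcal/mol too high. Next comes a -33.9 kcal/mol reaction energy in electronic energy between the minima at the two ends of the path at ωB97M-V/def2-TZVP//B3LYP-D3(BJ)/def2-SVP in the gas phase. The closing entry is a -23.7 kcal/mol reaction energy in electronic energy between the minima at the two ends of the path at B3LYP-D3(BJ)/def2-SVP in the gas phase.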